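Put yourself in the forecaster's chair for a moment. What was on the desk? The two drawn molecules, the list of bonds that change, and the question to be answered. What was missing? Every number of the calculation. Here is the reaction with its labels: `[BH3-:6][NH3+:1].COC(=O)OC[C:9](C)=[O:4]>>[BH2:6][NH2:1].COC(=O)OC[C@@H:9](C)[OH:4]`. For the names, partner A is `[BH3-:6][NH3+:1]`, which bears N1, B6, H1 and H6, and partner B is `COC(=O)OC[C:9](C)=[O:4]`, which bears O4 and C9.

Read the drawing with me. H1 sits on N1 and H6 sits on B6, and both hydrogens end up on the other molecule. H1-O4 forms and H6-C9 forms, while H1-N1 breaks and B6-H6 breaks. The carbonyl carbon C9 bears a methyl group on one side and, on the other, a methylene group that leads to the carbonate ester. The products are an alcohol and what remains of partner A once two hydrogens have left it.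

How did the forecaster get from there to its guesses? The forecaster pictured both hydrogens passing across in a single cyclic arrangement. It reasoned that the oxygen-bearing neighbour of the carbonyl carbon should draw electron density away, and that this should ease the transfer somewhat against a plain ketone. The forecaster thought the transfer to carbon would carry the step, and it expected the transfer to oxygen to build up bond order more slowly. It argued that a forming bond from carbon to hydrogen should be the longer of the two new contacts by its nature, so it guessed a greater distance at carbon than at oxygen. For the barrier the forecaster assumed an electronic part, and it expected a further charge in free energy for bringing two molecules into one. With new bonds partly made and old bonds partly undone, the forecaster concluded that the transition state should be central.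

Now to the optimised saddle point, geometry before energy. What does the contact at oxygen look like? The structure has H1-O4 at 1.34 Å at the transition state, against H1-O4 at 0.97 Å at the product end of the path. On that distance, the blind forecast of 1.45 Å for H1-O4 at the transition state was 0.11 Å too long, which counts as a hit. And the contact at carbon? There the calculation finds H6-C9 at 1.34 Å, and the finished bond is H6-C9 at 1.11 Å at the product end of the path. The blind forecast of 1.55 Å for H6-C9 at the transition state was 0.21 Å too long. The two old bonds are stretched as well: you see H1-N1 at 1.17 Å and B6-H6 at 1.39 Å. The motion across the saddle belongs to a single imaginary frequency of 814i cm-1.

How far has each bond come? One convention is needed here: charges are IAO charges and bond orders are Wiberg bond orders in the IAO basis, at B3LYP-D3(BJ)/def2-SVP. On the boron and carbon side, B6-H6 stands at 52% of its change in bond order at the transition state, and H6-C9 stands at 49% of its change in bond order. On the nitrogen and oxygen side, H1-N1 stands at 36% of its change in bond order, and H1-O4 stands at 36% of its change in bond order. Over the whole set, on average the four forming and breaking bonds stand at 43% of their change in bond order. As to where that places the saddle point on the path, the blind forecast that the transition state would be central holds: this is a central transition state.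

What remains is the height. A second convention comes in: what follows is free energy (harmonic, 1 atm) at ωB97M-V/def2-TZVP on geometries from B3LYP-D3(BJ)/def2-SVP in the gas phase wherever nothing else is named, with each barrier counted from the separated molecules. How much does the answer depend on the method? You can see the spread at once, for on the geometries optimised at B3LYP-D3(BJ)/def2-SVP, the saddle point's and those of the minima on both sides, the barrier in free energy (harmonic, 1 atm) above the separated molecules in the gas phase comes to 11.7 kcal/mol at B3LYP-D3(BJ)/def2-SVP, 21.6 kcal/mol at B3LYP/6-31G(d), 14.7 kcal/mol at M06-2X/6-311+G(d,p), 15.0 kcal/mol at M06-2X/6-31G(d) and 18.3 kcal/mol at ωB97M-V/def2-TZVP. Concerning the height, the blind forecast of 28.0 kcal/mol for the barrier in free energy (harmonic, 1 atm) above the separated molecules at ωB97M-V/def2-TZVP//B3LYP-D3(BJ)/def2-SVP in the gas phase was 9.7 kcal/mol too high.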